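`C/[N+:5]([CH2-:9])=[CH:3]\C#N.CN(C)C(=O)[CH:2]=[CH2:1]`

Two carbon-carbon bonds have to be made here: C3-C2 forms and C9-C1 forms. The partners are the ylide `C/[N+:5]([CH2-:9])=[CH:3]\C#N` and the acrylamide `CN(C)C(=O)[CH:2]=[CH2:1]`. In the ylide, N5 carries the formal positive charge and a methyl group; on one side of it stands the methylene end C9 with the formal negative charge, on the other C3, which bears the cyano group. In the acrylamide, C1 is the unsubstituted end of the alkene and C2 is the carbon that holds the dimethylamide group. As the alkene is used up, C2-C1 drops to a single bond, and so does the ylide's N5-C3. The product `CN(C)C(=O)[C@@H:2]1[C@H:3](C#N)[N:5](C)[CH2:9][CH2:1]1` is a five-membered ring made of four carbons and one nitrogen, with the cyano group and the dimethylamide group on neighbouring ring carbons. The transition state that was located is the endo one, with the acrylamide s-cis.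

Three things are open. How high is the climb? Where on the path does the top lie? And how do the two new bonds stand against each other along the way?

Some conventions are needed for what comes next: by bond order is meant the Wiberg bond order in the IAO basis, by charge the IAO charge. For the energies, unless something else is named, an energy here is an electronic energy at B3LYP-D3(BJ)/def2-SVP in the gas phase, and a barrier is counted from the complex of the two partners.

Start at the reactant end of the path and look at the two gaps that have to close, the one at the cyano-bearing carbon and the one at the methylene end. In the calculation, 3% into the stretch of the path in which the bonds change, the electronic energy at B3LYP-D3(BJ)/def2-SVP in the gas phase stands at 1.2 kcal/mol above the complex of the two partners; C3-C2 is 2.80 Å long (bond order 0.08), C9-C1 is 2.64 Å long (0.12).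

Next, where is the top? On the computed path, the transition state comes at 28% of the stretch of the path in which the bonds change, and judged by how far the bond changes have come, the transition state is early. The same two carbon-carbon distances are the thing to look at there, with their bond orders beside them. At that place, 28% into the stretch of the path in which the bonds change, the electronic energy at B3LYP-D3(BJ)/def2-SVP in the gas phase stands at 3.0 kcal/mol above the complex of the two partners; C3-C2 is 2.60 Å long (bond order 0.18), C9-C1 is 2.26 Å long (0.33).

How do the two bonds go on from there? For the bond at the methylene end, C9-C1 reaches half of its change at 40% of the stretch of the path in which the bonds change. For the bond at the cyano-bearing carbon, C3-C2 reaches half of its change at 62% of that stretch. Is there a resting place between the two events? As to the form of the profile, the path runs in one stage.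

That leaves the height of the climb. The geometry's own method yields a 3.0 kcal/mol barrier in electronic energy above the complex of the two partners at B3LYP-D3(BJ)/def2-SVP in the gas phase. A single-point energy on the same structures gives a 4.6 kcal/mol barrier in electronic energy above the complex of the two partners at ωB97M-V/def2-TZVP//B3LYP-D3(BJ)/def2-SVP in the gas phase.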